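`CS[C:8](=[S:4])[O:7][C:5](C)(C)[CH2:2]COC(C)=O>>CS[C:8]([SH:4])=[O:7].CC(=O)OC[CH:2]=[C:5](C)C`

`CS[C:8](=[S:4])[O:7][C:5](C)(C)[CH2:2]CC#N>>CS[C:8]([SH:4])=[O:7].C[C:5](C)=[CH:2]CC#N`

Each of the two reactions drawn here, read from left to right, is a Chugaev elimination.

In the acetoxymethyl member and the cyanomethyl member alike, the reactant is a methyl xanthate of a tertiary alcohol: C8 carries a methylthio group, the thiocarbonyl sulfur S4 and the oxygen O7, and O7 is joined to C5, a carbon with two methyl groups and a bond to C2. The drawn changes are the same in both. The H2-S4 bond forms, and the H2-C2 and C5-O7 bonds break. C2-C5 rises to a double bond, O7-C8 rises to a double bond, and C8-S4 drops to a single bond. The reacting atoms C2, H2, S4, C8, O7 and C5 form a ring of six atoms at the transition state. The one group that is changed sits on C2, the atom that gives up H2: C2 bears an acetoxymethyl group in the acetoxymethyl member and a cyanomethyl group in the cyanomethyl member. Each group is attached directly to a reacting atom, and its acetoxy or cyano function stands one methylene away from C2. Both members give the same thiol product, in which C8 holds the methylthio group, the carbonyl oxygen O7 and S4 bearing the former H2. The second product is an alkene with the C2-C5 double bond, two methyl groups on C5 and the varied group on C2.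

No structure is optimised anew in the solvent model: the geometries are the gas-phase ones; every barrier below is an electronic energy at B3LYP-D3(BJ)/def2-SVP; which barrier is the lower is said only for gaps over 1.0 kcal/mol; either member's barrier starts from the reactant at its lowest located minimum. In the gas phase the barrier is 28.8 kcal/mol for the acetoxymethyl member and 28.7 kcal/mol for the cyanomethyl member; the gap, 0.1 kcal/mol, is too close to call. In a conductor-like polarizable continuum model of acetonitrile one finds a barrier of 26.4 kcal/mol for the acetoxymethyl member and of 24.3 kcal/mol for the cyanomethyl member: the cyanomethyl member has the lower barrier, by 2.1 kcal/mol. The change from the gas phase to the conductor-like model of acetonitrile moves the acetoxymethyl member's barrier by -2.4 kcal/mol and the cyanomethyl member's by -4.4 kcal/mol; taken as the cyanomethyl member's barrier less the acetoxymethyl member's, the gap is -0.1 kcal/mol in the gas phase and -2.1 kcal/mol in the conductor-like model of acetonitrile, a move of 2.0 kcal/mol. Among 119 counted pairs that 134 reactions of the class form, a gap moves by 0.6 kcal/mol in the median where a barrier moves by 1.5 kcal/mol (sizes alone), and by 1.4 kcal/mol or less in eight pairs of ten; where the gap is called in the gas phase, in 86 pairs, the order holds in the conductor-like model of acetonitrile in 74, turns in none and is too close to call in 12; this pair is among those counted. When a further pair of the class is taken up, the estimate of the gap in the conductor-like model of acetonitrile is the gap in the gas phase, to within 1.4 kcal/mol in eight cases of ten; a single barrier is another matter: its median move, 1.5 kcal/mol, is at least twice the gap's, 0.6 kcal/mol; how true the continuum model is lies outside these numbers. This pair's own move of the gap, 2.0 kcal/mol, lies beyond the 1.4 kcal/mol that covers eight cases of ten; too close to call in the gas phase, the pair's order is called in the conductor-like model of acetonitrile: the cyanomethyl member has the lower barrier.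

How often such an estimate holds was counted on some computed cases of the class; for further cases it may hold less often.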